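`N#C[C:6]#[N+:2][O-:8].C[C:7](C)=[CH:1]C=O>>C[C:7]1(C)[C:6](C#N)=[N:2][O:8][C@H:1]1C=O`

`N#C[C:6]#[N+:2][O-:8].C[C:7](C)=[CH:1]Cl>>C[C:7]1(C)[C:6](C#N)=[N:2][O:8][C@@H:1]1Cl`

Read from left to right, both reactions drawn here are of one class: each is a 1,3-dipolar cycloaddition of a nitrile oxide to an alkene.

What stays the same in both reactions is the nitrile oxide, in which C6 carries a cyano group and is joined by a triple bond to N2. N2 bears the formal positive charge and is bonded to O8, which bears the formal negative charge. The alkene keeps one frame as well: C7 carries two methyl groups and is joined by a double bond to C1, which carries one hydrogen. In the formyl member, the remaining position on C1 holds a formyl group; in the chloro member, it holds a chlorine atom. That group is the one change between the two reactions, and it stands directly on a reacting atom. In each reaction two bonds form: C6-C7 joins the nitrile oxide carbon to the alkene carbon with the two methyl groups, and O8-C1 joins the oxygen to the carbon with the varied group. No bond is drawn as broken. C7-C1 drops to a single bond, and C6-N2 is drawn as a double bond in the product. Each product is an isoxazoline, a five-membered ring of O8, N2, C6, C7 and C1, with the cyano group on C6 and the two methyl groups on C7. Its C1 carries hydrogen and the formyl group in the formyl member, hydrogen and the chlorine atom in the chloro member.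

Gaps of 1.0 kcal/mol or less are left uncalled; no structure is optimised anew in the solvent model: the geometries are the gas-phase ones; the zero of both barriers is the separated molecules; electronic energy and the level B3LYP-D3(BJ)/def2-SVP apply to every barrier here. In the gas phase, the formyl member has a barrier of 10.9 kcal/mol and the chloro member one of 12.0 kcal/mol; between the two lies a gap of 1.1 kcal/mol, the formyl member being the lower. The formyl member comes to a barrier of 12.1 kcal/mol in a conductor-like polarizable continuum model of acetonitrile, the chloro member to one of 12.8 kcal/mol; the gap, 0.7 kcal/mol, is too close to call. The formyl member's barrier moves by +1.2 kcal/mol from the gas phase to the conductor-like model of acetonitrile, the chloro member's by +0.8 kcal/mol; the gap between the two, counted as the chloro member's barrier less the formyl member's, changes from +1.1 kcal/mol to +0.7 kcal/mol, by 0.4 kcal/mol. Over 781 counted pairs, made of 884 reactions of this class, by size, the median move is 1.6 kcal/mol for a barrier and 0.3 kcal/mol for a gap, and eight gaps of ten move by 0.7 kcal/mol or less; the order that is called in the gas phase, in 445 pairs, stands in the conductor-like model of acetonitrile in 388, is turned round in 1 and is too close to call in 56; this pair is one of those counted. Where a further pair of the class comes in, the estimate of the gap in the conductor-like model of acetonitrile is the gap in the gas phase, to within 0.7 kcal/mol in eight cases of ten; a barrier by itself moves by 1.6 kcal/mol in the median, at least twice as far as a gap (0.3 kcal/mol); these numbers leave aside how near the continuum model comes to the truth. For this pair the gap's move is 0.4 kcal/mol: within the 0.7 kcal/mol that covers eight cases of ten; the pair's order, called in the gas phase, comes too close to call in the conductor-like model of acetonitrile.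

How often such an estimate holds was counted on some computed cases of the class; for further cases it may hold less often.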